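What barrier does the calculation give for the step `CCOC(=O)[C:8]#[N+:7][O-:2].COC[CH:3]=[CH2:4]>>CCOC(=O)[C:8]1=[N:7][O:2][CH2:4][C@H:3]1COC`, and how far does that barrier differ from one surrounding to another?

The reacting atoms at the transition state form a ring of five: C8, N7 and O2 from `CCOC(=O)[C:8]#[N+:7][O-:2]`, C3 and C4 from `[CH2:4]=[CH:3]COC`. The partner `CCOC(=O)[C:8]#[N+:7][O-:2]` is a nitrile oxide: C8 is triply bonded to N7, N7 bears a formal positive charge, and O2, singly bonded to N7, bears a formal negative charge. C8 also carries an ethyl ester group, so the chain C8, N7, O2 has a carbon at one end and an oxygen at the other. The partner `[CH2:4]=[CH:3]COC` brings the carbon-carbon double bond C3-C4. C3 bears one hydrogen and a methoxymethyl group, and C4 is the methylene end with two hydrogens.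

The reaction joins the two ends of the chain to the two ends of that double bond. The product `CCOC(=O)[C:8]1=[N:7][O:2][CH2:4][C@H:3]1COC` shows which end goes to which: C8 is bonded to C3, and O2 is bonded to C4. Two bonds form, C8-C3 and O2-C4. C3-C4 drops to a single bond, and C8-N7, triple on the left, is double on the right. N7 and O2 stay joined by a bond drawn single on both sides, and neither bears a formal charge in the product. The product has a five-membered ring that runs C8, N7, O2, C4, C3. In it C4 is a methylene group between O2 and C3, and C3 is a stereocentre, drawn in one configuration. Every atom of both reactants is in the product, and no hydrogen changes its place.

Each number in a solvent rests on single points at the gas-phase geometries, in electronic energy at B3LYP-D3(BJ)/def2-SVP, and is set against the gas phase; the barrier is counted from the complex of the two partners; up to 0.5 kcal/mol counts as about the same. The calculation gives this step a barrier of 15.5 kcal/mol in the gas phase. With the conductor-like model, acetonitrile lowers the barrier by 0.7 kcal/mol; toluene lowers it by 0.3 kcal/mol: the second counts as about the same as in the gas phase. The methoxymethyl group on C3 takes no part in the bond changes. With SMD, acetonitrile lowers the barrier by 0.5 kcal/mol; toluene leaves it unchanged to the tenth of a kcal/mol: both count as about the same as in the gas phase. Which of the two continuum models is used, the conductor-like one or SMD, moves the barrier by no more than 0.5 kcal/mol for either solvent. The ethyl ester group on C8 keeps all its bonds as well. The charges are IAO charges. The labelled atoms are C8, N7 and O2 of the nitrile oxide and C3 and C4 of the double bond; C8-C3 and O2-C4 form at them, C8-N7 goes from a triple to a double bond as drawn, and C3-C4 drops to a single bond. At the transition state the labelled atoms bear 0.18 e less charge, signs aside, than at the reactant end of the path. In every 100 steps computed alike whose labelled atoms bear over 0.10 e less charge, signs aside, at the transition state, acetonitrile in the conductor-like model lowers the barrier in 31, raises it in 34 and leaves it about the same in 35: this step belongs to the 31 with the lower barrier; in SMD acetonitrile leaves this step's barrier about the same.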